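`O=[S:5]1(=O)[CH2:2][C:6](Br)=[C:8](C(F)(F)F)[CH2:7]1`

The starting material is a five-membered ring. S5 carries two oxygens and sits between the methylene carbons C2 and C7. Bromine stands on C6 and the trifluoromethyl group on C8, the two carbons of the ring's double bond, and each of them has one of the methylene carbons as its neighbour.

The step as drawn: `O=[S:5]1(=O)[CH2:2][C:6](Br)=[C:8](C(F)(F)F)[CH2:7]1>>O=[S:5]=O.FC(F)(F)[C:8]([C:6](Br)=[CH2:2])=[CH2:7]`.

As drawn, from left to right, this step is a cheletropic loss of sulfur dioxide from a 3-sulfolene to a diene.

C2-S5 and C7-S5 break, C6-C8 drops to a single bond, and C2-C6 and C8-C7 each rise to a double bond.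

The forecaster reasoned that bromine and the trifluoromethyl group would withdraw electrons and slightly weaken the carbon-sulfur bonds. It expected the forming diene to be less electron rich, and that should help the saddle point a little. A barrier somewhat under that of the parent sulfolene was expected. For the overall energy, the forecaster reasoned that a new carbon-carbon pi bond and free sulfur dioxide would pay for the two lost carbon-sulfur bonds. It expected the two sides to end up close, with the products a little above the reactant.

To put numbers on this, energies are given in electronic energy at ωB97M-V/def2-TZVP//B3LYP-D3(BJ)/def2-SVP in the gas phase, unless something else is named, and a barrier is counted from the reactant at its lowest located minimum.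

How high is the climb? The calculation gives a 34.6 kcal/mol barrier in electronic energy above the reactant at its lowest located minimum at ωB97M-V/def2-TZVP//B3LYP-D3(BJ)/def2-SVP in the gas phase.

The blind forecast of 31.0 kcal/mol for the barrier in electronic energy above the reactant at its lowest located minimum at ωB97M-V/def2-TZVP//B3LYP-D3(BJ)/def2-SVP in the gas phase lies 3.6 kcal/mol under the calculated value.

The same saddle point carries a different number under each method: on the geometries optimised at B3LYP-D3(BJ)/def2-SVP, the saddle point's and those of the minima on both sides, the barrier in electronic energy above the reactant at its lowest located minimum in the gas phase comes to 21.0 kcal/mol at B3LYP-D3(BJ)/def2-SVP, 26.4 kcal/mol at B3LYP-D3(BJ)/def2-TZVP, 34.0 kcal/mol at PBE0-D3(BJ)/def2-TZVP and 34.6 kcal/mol at ωB97M-V/def2-TZVP.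

Taken one at a time, in electronic energy in the gas phase, the change from B3LYP-D3(BJ)/def2-SVP to B3LYP-D3(BJ)/def2-TZVP//B3LYP-D3(BJ)/def2-SVP raises the barrier, counted from the reactant at its lowest located minimum, by 5.5 kcal/mol.

Beside that, in electronic energy in the gas phase, the change from B3LYP-D3(BJ)/def2-SVP to PBE0-D3(BJ)/def2-TZVP//B3LYP-D3(BJ)/def2-SVP raises the barrier, counted from the reactant at its lowest located minimum, by 13.0 kcal/mol.

Last come the solvent models.

Going from the gas phase to a conductor-like polarizable continuum model of acetonitrile at B3LYP-D3(BJ)/def2-SVP, in electronic energy, moves the barrier, counted from the reactant at its lowest located minimum, by 0.7 kcal/mol, which counts as about the same, and going from the gas phase to the SMD (solvation model based on density) continuum model of acetonitrile at B3LYP-D3(BJ)/def2-SVP, in electronic energy, moves the barrier, counted from the reactant at its lowest located minimum, by 0.9 kcal/mol, which counts as about the same.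

Going from the gas phase to a conductor-like polarizable continuum model of toluene at B3LYP-D3(BJ)/def2-SVP, in electronic energy, moves the barrier, counted from the reactant at its lowest located minimum, by 0.5 kcal/mol, which counts as about the same, and going from the gas phase to the SMD (solvation model based on density) continuum model of toluene at B3LYP-D3(BJ)/def2-SVP, in electronic energy, moves the barrier, counted from the reactant at its lowest located minimum, by 0.8 kcal/mol, which counts as about the same.

The step leads to the diene `C=C(Br)C(=C)C(F)(F)F` and free sulfur dioxide.

For the whole step, the computed result is a 12.2 kcal/mol reaction energy in electronic energy between the minima at the two ends of the path at ωB97M-V/def2-TZVP//B3LYP-D3(BJ)/def2-SVP in the gas phase.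

Beside it stands a 0.4 kcal/mol reaction energy in electronic energy between the minima at the two ends of the path at B3LYP-D3(BJ)/def2-SVP in the gas phase.

Next comes a 13.7 kcal/mol reaction energy in electronic energy between the separate, relaxed molecules of the two sides at ωB97M-V/def2-TZVP//B3LYP-D3(BJ)/def2-SVP in the gas phase.

The blind forecast of 6.0 kcal/mol for the reaction energy in electronic energy between the separate, relaxed molecules of the two sides at ωB97M-V/def2-TZVP//B3LYP-D3(BJ)/def2-SVP in the gas phase lies 7.7 kcal/mol under the calculated value.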